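`CC[C:4](C(=O)OC)=[N+:8]=[N-:7].FC(F)(F)[C:2]#[CH:9]`

Ring of reacting atoms at the saddle point: five atoms, namely C4, N8, N7, C2 and C9, with the ester carbonyl group s-trans to the reacting C4-N8 double bond. The whole step is `CC[C:4](C(=O)OC)=[N+:8]=[N-:7].FC(F)(F)[C:2]#[CH:9]>>CC[C@:4]1(C(=O)OC)[N:8]=[N:7][C:2](C(F)(F)F)=[CH:9]1`. The diazo compound `CC[C:4](=[N+:8]=[N-:7])C(=O)OC` carries an ethyl group and a methyl ester group on C4, and N8 and N7 hold the formal plus and minus charges. The alkyne `[CH:9]#[C:2]C(F)(F)F` has the trifluoromethyl group on C2 and a hydrogen on C9.

Reading the drawn structures: C4-C9 forms and N7-C2 forms, two new bonds in the same step. C4-N8 drops to a single bond. C9-C2 goes from triple to double as drawn. In the product `CC[C@@:4]1(C(=O)OC)[CH:9]=[C:2](C(F)(F)F)[N:7]=[N:8]1` the formal charges are gone and C4 is a stereocentre bearing four different neighbours.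

Note to self on bookkeeping: the saddle point and the minima on both sides were optimised at B3LYP-D3(BJ)/def2-SVP; every other level is a single point on those geometries. Convention for what comes next: energies are given in electronic energy at B3LYP-D3(BJ)/def2-SVP in the gas phase, unless something else is named, and a barrier is counted from the separated molecules.

How high is the barrier at the level of the geometries? The calculation gives a barrier in electronic energy above the separated molecules at B3LYP-D3(BJ)/def2-SVP in the gas phase that comes to 9.4 kcal/mol. And the reaction energy there? It comes out as a reaction energy of -49.7 kcal/mol in electronic energy between the separate, relaxed molecules of the two sides at B3LYP-D3(BJ)/def2-SVP in the gas phase.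

What does each of the other levels make of the same saddle point? I keep the name of the functional and change the basis set to begin with. The single points yield a barrier in electronic energy above the separated molecules at B3LYP-D3(BJ)/def2-TZVP//B3LYP-D3(BJ)/def2-SVP in the gas phase that comes to 12.3 kcal/mol. As a shift, going from B3LYP-D3(BJ)/def2-SVP to B3LYP-D3(BJ)/def2-TZVP//B3LYP-D3(BJ)/def2-SVP, in electronic energy in the gas phase, raises the barrier, counted from the separated molecules, by 2.8 kcal/mol. The two sides are separated by a reaction energy of -43.3 kcal/mol in electronic energy between the separate, relaxed molecules of the two sides at B3LYP-D3(BJ)/def2-TZVP//B3LYP-D3(BJ)/def2-SVP in the gas phase.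

Next, the pair of levels built on the second functional. With the starting basis set I find a barrier in electronic energy above the separated molecules at PBE0-D3(BJ)/def2-SVP//B3LYP-D3(BJ)/def2-SVP in the gas phase that comes to 8.5 kcal/mol. Here going from B3LYP-D3(BJ)/def2-SVP to PBE0-D3(BJ)/def2-SVP//B3LYP-D3(BJ)/def2-SVP, in electronic energy in the gas phase, moves the barrier, counted from the separated molecules, by 0.9 kcal/mol, which counts as about the same. Its partner level has a barrier in electronic energy above the separated molecules at PBE0-D3(BJ)/def2-TZVP//B3LYP-D3(BJ)/def2-SVP in the gas phase that comes to 10.8 kcal/mol. For this one, going from B3LYP-D3(BJ)/def2-SVP to PBE0-D3(BJ)/def2-TZVP//B3LYP-D3(BJ)/def2-SVP, in electronic energy in the gas phase, raises the barrier, counted from the separated molecules, by 1.4 kcal/mol.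

One level remains, and it returns a barrier in electronic energy above the separated molecules at ωB97M-V/def2-TZVP//B3LYP-D3(BJ)/def2-SVP in the gas phase that comes to 12.5 kcal/mol. Against the level of the geometries, going from B3LYP-D3(BJ)/def2-SVP to ωB97M-V/def2-TZVP//B3LYP-D3(BJ)/def2-SVP, in electronic energy in the gas phase, raises the barrier, counted from the separated molecules, by 3.0 kcal/mol. Its value for the overall step is a reaction energy of -52.8 kcal/mol in electronic energy between the separate, relaxed molecules of the two sides at ωB97M-V/def2-TZVP//B3LYP-D3(BJ)/def2-SVP in the gas phase.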